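Let us begin with what the forecaster could see and what it could not: it had the structures, the bonds that change, the level, the medium and the question, and it had no number from the calculation. We put the same drawing on the board, `C[C@H](c1ccccc1Cl)[CH:9]=[O+:3][BH-:4](C)C>>C[C@H](c1ccccc1Cl)[CH2:9][O:3][B:4](C)C`, and we read it slowly before anyone talks about energies.

As drawn, from left to right, this step is a hydride shift from boron to carbon in the Lewis adduct of a borane and a carbonyl compound.

On the left, B4 carries two methyl groups, O3 and H4, and it bears a formal negative charge. O3 is bound to B4 and double-bonded to C9, and it bears a formal positive charge. Next to C9 stands a carbon with a methyl group, a hydrogen and a chlorophenyl ring. On the right, the former H4 sits on C9, B4 keeps its two methyl groups and O3, and the formal charges are gone. The H4-C9 bond forms, the B4-H4 bond breaks, and C9-O3 drops to a single bond.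

Now we follow the forecaster from these drawings. The forecaster reasoned that coordination of O3 to B4 would leave C9 strongly positive. It reasoned that H4 on the anionic boron would be hydridic. The forecaster pictured H4 crossing from B4 to C9 within the one molecule. The forecaster expected the two formal charges to vanish and the step to run strongly downhill. The forecaster argued that the barrier should be low because the carbon would be activated and the hydride would be delivered within the same molecule. The forecaster concluded that a strongly downhill step with this preformed arrangement should have an early transition state. At that point the B4-H4 bond should be slightly stretched from its normal length. The H4-C9 bond should still be long.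

That is everything on the left of the board, so we turn to the right-hand side and start with the energies. The level is ωB97M-V/def2-TZVP//B3LYP-D3(BJ)/def2-SVP in the gas phase and the energies are given in electronic energy, unless something else is named; a barrier is counted from the minimum at the reactant end of the path. Across the whole step, we write down a reaction energy in electronic energy between the minima at the two ends of the path at ωB97M-V/def2-TZVP//B3LYP-D3(BJ)/def2-SVP in the gas phase that comes to -51.2 kcal/mol. How high is the pass on the way there? The barrier in electronic energy above the minimum at the reactant end of the path in the gas phase, always with the saddle point and the minima on both sides as optimised at B3LYP-D3(BJ)/def2-SVP, comes to 9.1 kcal/mol at B3LYP-D3(BJ)/def2-SVP, 8.8 kcal/mol at B3LYP-D3(BJ)/def2-TZVP, 8.5 kcal/mol at ωB97X-D/6-311+G(d,p), 8.7 kcal/mol at ωB97X-D/def2-TZVP and 8.3 kcal/mol at ωB97M-V/def2-TZVP. The blind forecast of 9.0 kcal/mol for the barrier in electronic energy above the minimum at the reactant end of the path at ωB97M-V/def2-TZVP//B3LYP-D3(BJ)/def2-SVP in the gas phase came out 0.7 kcal/mol too high, which counts as a hit.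

Now we look at the geometry, and we take the bond that breaks. On the board go B4-H4 at 1.22 Å at the reactant end of the path and B4-H4 at 1.26 Å at the transition state. The forecast of 1.36 Å for B4-H4 came out 0.10 Å too long, which counts as a hit.

We move over to the new bond and write down H4-C9 at 1.10 Å at the product end of the path and, beside it, H4-C9 at 1.89 Å at the transition state. The forecast of 1.55 Å for H4-C9 came out 0.34 Å too short.

Lengths tell us one thing, and electron sharing tells us another. Charges are IAO charges and bond orders are Wiberg bond orders in the IAO basis, at B3LYP-D3(BJ)/def2-SVP. How far have the bonds come at the saddle point? The two bonds that form and break carry a bond order of 0.12 for H4-C9 at the transition state and a bond order of 0.78 for B4-H4. Beside them we set a bond order of 1.51 for C9-O3 and a bond order of 0.42 for B4-O3. Along the path the bonds change in one stage. Expressed as progress, H4-C9 stands at 12% of its change in bond order at the transition state, and B4-H4 stands at 18% of its change in bond order. On average the two forming and breaking bonds stand at 15% of their change in bond order. The blind forecast that the transition state would be early holds: this is an early transition state.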